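The 4-cyanophenyl member: `C[C:3]1(C)[CH:2]=[C:7](c2ccc(C#N)cc2)[CH:6]=[CH:4][S:1]1>>C[C:3](C)=[CH:2]/[C:7](c1ccc(C#N)cc1)=[CH:6]\[CH:4]=[S:1]`

The 4-bromophenyl member: `C[C:3]1(C)[CH:2]=[C:7](c2ccc(Br)cc2)[CH:6]=[CH:4][S:1]1>>C[C:3](C)=[CH:2]/[C:7](c1ccc(Br)cc1)=[CH:6]\[CH:4]=[S:1]`

Read from left to right, both reactions drawn here are of one class: each is a six-electron ring opening of a 2H-thiopyran, in which the bond from sulfur to the saturated ring carbon breaks, to an open-chain thiocarbonyl compound with a cis middle double bond.

The single change between the two structures is the para substituent on the phenyl ring: a cyano group in the 4-cyanophenyl member, a bromine atom in the 4-bromophenyl member. The rest of the drawing is identical, and one account of the ring does for both reactions.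

Going round the ring: S1, C3, C2, C7, C6, C4, then back to sulfur, six atoms. C3 is the saturated ring carbon and carries two methyl groups. C2, C6 and C4 carry one hydrogen each, and C7 carries the aryl group. C2-C7 and C6-C4 are drawn as the ring's two double bonds.

S1-C3 breaks. That is the one bond that breaks, and none forms. The remaining changes are changes of bond order along the chain. S1-C4 rises to a double bond. C3-C2 rises to a double bond. C7-C6 rises to a double bond. C2-C7 drops to a single bond. C6-C4 drops to a single bond.

C7 is at neither end of the broken bond: it lies two bonds from C3 and three from S1. The aryl group stays on C7 throughout. The changed group stands across the phenyl ring from C7, neither on an atom that changes its bonds nor next to one.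

Each product is an open chain and an isomer of its reactant, with the two methyl groups on C3 at one end, the thiocarbonyl sulfur S1 on C4 at the other, and the aryl group on C7 mid-chain.

The level and the medium stay the same throughout: B3LYP-D3(BJ)/def2-SVP, in the gas phase; each structure is optimised at B3LYP-D3(BJ)/def2-SVP, and the harmonic frequencies are computed on it at the same level; the zero of both barriers is the reactant at its lowest located minimum; which barrier is the lower is said only for gaps over 1.0 kcal/mol; 298.15 K and 1 atm, ideal gas, are the conditions of the free energies.

In electronic energy, the 4-cyanophenyl member has a barrier of 21.7 kcal/mol and the 4-bromophenyl member one of 23.6 kcal/mol, a gap of 1.9 kcal/mol with the 4-cyanophenyl member as the lower.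

In free energy the barrier is 20.1 kcal/mol for the 4-cyanophenyl member and 21.9 kcal/mol for the 4-bromophenyl member: the two lie 1.8 kcal/mol apart, and the 4-cyanophenyl member has the lower barrier.

Between electronic energy and free energy the two barriers move by -1.6 kcal/mol (the 4-cyanophenyl member) and -1.7 kcal/mol (the 4-bromophenyl member): the gap (the 4-bromophenyl member's barrier less the 4-cyanophenyl member's) goes from +1.9 kcal/mol to +1.8 kcal/mol and so moves by 0.1 kcal/mol.

Taking the counted pairs of the class together, 263 pairs of 242 reactions, the median size of a barrier's move is 1.6 kcal/mol, that of a gap's move 0.2 kcal/mol; 0.7 kcal/mol or less is the move of eight gaps in ten; among the 160 pairs with a called gap in electronic energy the order is the same in free energy for 150, the other way round for none and too close to call for 10; the count takes in this pair too.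

If a further pair of this class is in question, the estimate of the gap in free energy is the gap in electronic energy, to within 0.7 kcal/mol in eight cases of ten; a barrier by itself moves by 1.6 kcal/mol in the median, at least twice as far as a gap (0.2 kcal/mol); none of these numbers says how accurate the harmonic treatment is.

The gap of this pair moves by 0.1 kcal/mol, which lies within the 0.7 kcal/mol that covers eight cases of ten; and the order stands: the lower barrier is the 4-cyanophenyl member's in electronic energy and in free energy.

How often such an estimate holds was counted on some computed cases of the class; for further cases it may hold less often.

Outside that comparison, on the same geometries, the more reliable ωB97M-V/def2-TZVP gives electronic barriers of 30.3 kcal/mol for the 4-cyanophenyl member and 32.0 kcal/mol for the 4-bromophenyl member.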